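Start with what hangs on the reacting atoms. In `C[N-:6][N+:5]#[C:9]C(F)(F)F` the end carbon C9 carries a trifluoromethyl group, the end nitrogen N6 carries a methyl group and the formal negative charge, and the middle nitrogen N5 the formal positive charge. In `CCC[CH:2]=[CH2:8]` the carbon C8 is a bare methylene end, and C2 bears the propyl chain. C9-C8 forms and N6-C2 forms, which gives the product `CCC[C@H:2]1[N:6](C)[N:5]=[C:9](C(F)(F)F)[CH2:8]1`. As drawn, that product has a ring of five atoms, with the propyl chain next to the methylated nitrogen.

The forecaster reasoned that a charged three-atom partner of this sort should react readily with a plain alkene. It reasoned that the trifluoromethyl group would pull electron density out of that partner, and that this should bring the barrier down further. The methyl group on nitrogen was expected to stay out of the way of the approach. For the reaction energy the forecaster argued that two pi bonds would be traded for two sigma bonds. It thought that turning a charge-separated molecule into a neutral ring should release a good deal of energy as well.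

Now to the energies, with the convention stated once: the level is ωB97M-V/def2-TZVP//B3LYP-D3(BJ)/def2-SVP in the gas phase and the energies are given in electronic energy, unless something else is named; a barrier is counted from the separated molecules. For this saddle point the calculation finds a barrier in electronic energy above the separated molecules at ωB97M-V/def2-TZVP//B3LYP-D3(BJ)/def2-SVP in the gas phase that comes to 6.2 kcal/mol. On the barrier, the blind forecast of 11.0 kcal/mol for the barrier in electronic energy above the separated molecules at ωB97M-V/def2-TZVP//B3LYP-D3(BJ)/def2-SVP in the gas phase was 4.8 kcal/mol too high. The ring closure comes with a -76.2 kcal/mol reaction energy in electronic energy between the separate, relaxed molecules of the two sides at ωB97M-V/def2-TZVP//B3LYP-D3(BJ)/def2-SVP in the gas phase. The blind forecast of -55.0 kcal/mol for the reaction energy in electronic energy between the separate, relaxed molecules of the two sides at ωB97M-V/def2-TZVP//B3LYP-D3(BJ)/def2-SVP in the gas phase was 21.2 kcal/mol too high.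

That one saddle point can be quoted in other kinds of energy. Adding the vibrations at rest gives a barrier in electronic energy with zero-point energy above the separated molecules at ωB97M-V/def2-TZVP//B3LYP-D3(BJ)/def2-SVP in the gas phase that comes to 6.9 kcal/mol. Next in line stands a barrier in enthalpy above the separated molecules at ωB97M-V/def2-TZVP//B3LYP-D3(BJ)/def2-SVP in the gas phase that comes to 6.7 kcal/mol. The free energy is a different matter, with a barrier in free energy (harmonic, 1 atm) above the separated molecules at ωB97M-V/def2-TZVP//B3LYP-D3(BJ)/def2-SVP in the gas phase that comes to 19.7 kcal/mol. With the soft vibrations handled the other way, the same step has a barrier in free energy (low modes after Grimme, 1 atm) above the separated molecules at ωB97M-V/def2-TZVP//B3LYP-D3(BJ)/def2-SVP in the gas phase that comes to 20.4 kcal/mol. The standard state of a free energy for dissolved species is a fixed concentration of each species in place of a fixed gas pressure. Quoted for that state, the step shows a barrier in free energy (harmonic, 1 M) above the separated molecules at ωB97M-V/def2-TZVP//B3LYP-D3(BJ)/def2-SVP in the gas phase that comes to 17.8 kcal/mol.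

The remaining choice is the starting point of the count. The two partners can first settle into a complex, and from there the calculation has a barrier in electronic energy above the complex of the two partners at ωB97M-V/def2-TZVP//B3LYP-D3(BJ)/def2-SVP in the gas phase that comes to 9.6 kcal/mol. From that complex the free-energy version is a barrier in free energy (harmonic, 1 atm) above the complex of the two partners at ωB97M-V/def2-TZVP//B3LYP-D3(BJ)/def2-SVP in the gas phase that comes to 12.7 kcal/mol.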